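`CC(C)/[CH:4]=[S+:1]/[O-:9].c1coc([CH:5]=[CH2:2])c1>>CC(C)[C@@H:4]1[S:1][O:9][C@H:5](c2ccco2)[CH2:2]1`

`CC(C)/[CH:4]=[S+:1]/[O-:9].Brc1ccc([CH:5]=[CH2:2])cc1>>CC(C)[C@H:4]1[S:1][O:9][C@@H:5](c2ccc(Br)cc2)[CH2:2]1`

One class holds both reactions shown: taken from left to right as drawn, either one is a 1,3-dipolar cycloaddition of a sulfine (a thiocarbonyl oxide) to an alkene.

Both the 2-furyl member and the 4-bromophenyl member start from one sulfine on the left-hand side: C4 carries an isopropyl group and a hydrogen and is drawn with a double bond to S1, and S1, formally positive, is bonded to O9, formally negative. Beside the sulfine stands an alkene with a terminal methylene carbon, C2, doubly bonded to C5, and C5 carries the one group that differs. The right-hand side of each reaction is a single molecule with a saturated ring of five atoms, running S1, O9, C5, C2, C4 and closing back on S1. Two bonds form, in both reactions alike: C4-C2 joins the carbon of the sulfine to the methylene carbon of the alkene, and O9-C5 joins the oxygen of the sulfine to the substituted alkene carbon. C4-S1 drops to a single bond, C2-C5 drops to a single bond, and the formal charges on S1 and O9 are gone. No bond between two atoms is gone outright. In the 2-furyl member the group on C5 is a furan ring, joined through the ring carbon next to the ring oxygen; in the 4-bromophenyl member it is a benzene ring with bromine on the carbon opposite the point of attachment. On both sides of each reaction this group stands directly on C5, an atom with a new bond, and the bromine lies further off.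

The four numbers rest on the structures optimised in the gas phase; two reaction energies within 1.0 kcal/mol of each other are too close to call; otherwise the more negative one is named as the lower; neither the kind of energy nor the level changes: each number is an electronic reaction energy at B3LYP-D3(BJ)/def2-SVP; either member's reaction energy is a difference between the separate, relaxed molecules of the two sides: right-hand side less left-hand side. For the reaction energy in the gas phase the calculation returns -39.5 kcal/mol for the 2-furyl member and -43.5 kcal/mol for the 4-bromophenyl member; the 4-bromophenyl member's reaction energy is the lower of the two, by 4.0 kcal/mol. In a conductor-like polarizable continuum model of acetonitrile, -36.0 kcal/mol is computed as the reaction energy of the 2-furyl member, -39.6 kcal/mol as that of the 4-bromophenyl member: a difference of 3.6 kcal/mol, and the 4-bromophenyl member lies lower. The 4-bromophenyl member's reaction energy less the 2-furyl member's equals the energy of an exchange on paper, in which the 4-bromophenyl member's reaction runs forwards and the 2-furyl member's backwards. Putting the conductor-like model of acetonitrile in place of the gas phase shifts the 2-furyl member's reaction energy by +3.5 kcal/mol and the 4-bromophenyl member's by +3.9 kcal/mol: the difference goes from -4.0 kcal/mol to -3.6 kcal/mol, a change of 0.4 kcal/mol. In this class, where 480 pairs of 376 reactions are counted, the median sizes are 3.4 kcal/mol for the shift of a reaction energy and 0.6 kcal/mol for the change of a difference; in eight pairs out of ten the change stays at 1.1 kcal/mol or less; a lower member is named in the gas phase in 374 pairs; in the conductor-like model of acetonitrile that member stays lower in 338, gives way in none, and the call is too close in 36; this pair is part of that count. In the case of one more pair from this class, the difference in the gas phase is kept as the estimate in the conductor-like model of acetonitrile, with 1.1 kcal/mol either way covering eight cases out of ten; of the 374 ranked pairs the ranking survives in 338; one reaction energy alone shifts by 3.4 kcal/mol in the median, at least double the 0.6 kcal/mol of a difference; the 1.1 kcal/mol reflects how the differences scatter, not how accurate the continuum model is. The rule, applied to this pair, misses by 0.4 kcal/mol, within the 1.1 kcal/mol allowed; the ranking is the same both times: the 4-bromophenyl member lies lower in the gas phase and in the conductor-like model of acetonitrile.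

How often such an estimate holds was counted on some computed cases of the class; for further cases it may hold less often.

Oxidised sulfur needs a larger basis than def2-SVP. On the same geometries the more reliable ωB97M-V/def2-TZVP gives gas-phase reaction energies of -32.8 kcal/mol for the 2-furyl member and -35.8 kcal/mol for the 4-bromophenyl member.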